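Read the groups off the drawing: `COC(OC)/C(C)=[C:2]1\[CH2:3][C:7](=O)[O:4]1>>COC(OC)C(C)=[C:2]=[O:4].O=[C:7]=[CH2:3]`. The step drawn here, read from left to right, is a [2+2] cycloreversion of a 4-alkylidene beta-lactone to two ketenes. The reactant is a four-membered lactone whose ring holds C2, C3, C7 and O4. C2 is the ring carbon that carries an exocyclic double bond, and the other carbon of that double bond bears a methyl group and a dimethoxymethyl group, whose two methoxy groups stand on one carbon. C3 is a methylene group bonded to C2 and to C7. C7 is the carbonyl carbon of the lactone, and O4 is the ring oxygen, bonded to C2 and to C7. Two ring bonds break: C3-C2 and C7-O4. The C3-C7 bond rises to a double bond in `[CH2:3]=[C:7]=O`, a ketene with C7 as its central carbon and C3 as its methylene end. The O4-C2 bond rises to a double bond in `COC(OC)C(C)=[C:2]=[O:4]`, a ketene with C2 as its central carbon and O4 as its oxygen. A solvent model enters by single points alone, on the geometries optimised in the gas phase; all barriers rest on electronic energies from B3LYP-D3(BJ)/def2-SVP; barriers are heights above the reactant at its lowest located minimum. This step has a barrier of 45.2 kcal/mol in the gas phase and one of 44.0 kcal/mol in a conductor-like polarizable continuum model of toluene: a change of -1.2 kcal/mol. With 55 steps of this class counted, the median shift of the barrier is -2.5 kcal/mol; eight of ten lie between -3.6 kcal/mol and -1.5 kcal/mol; this step, itself counted, lies above that span. If a further step of this class is in question, take 2.5 kcal/mol off the value in the gas phase, and the result estimates that step's barrier in the conductor-like model of toluene; the margin on that is 1.1 kcal/mol, the farthest that the span runs from its median; the margin is as wide as the shift scatters in the class and says nothing of a model's accuracy. This step's barrier by the rule is 45.2 kcal/mol less 2.5 kcal/mol, which is 42.7 kcal/mol; in the conductor-like model of toluene the calculation finds 44.0 kcal/mol, so that 1.3 kcal/mol lies between the two, outside the margin; the barrier in the gas phase, left as it is, lies 1.2 kcal/mol from the value computed in the conductor-like model of toluene: nearer than the rule's estimate.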